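In `c1ccc(/[CH:6]=[CH:4]/[O:5][CH2:7][C:8]#[CH:9])nc1>>c1ccc([C@@H:6]([CH:9]=[C:8]=[CH2:7])[CH:4]=[O:5])nc1`, the alkene carbon C6 of the reactant carries one hydrogen and a pyridine ring, attached through the ring carbon next to the nitrogen. Its double-bond partner C4 carries one hydrogen and the ether oxygen O5, so the reactant is an enol ether, with the double bond drawn trans. On the other side of O5 stands a propargyl group: the methylene carbon C7, the internal alkyne carbon C8, which bears no hydrogen, and the terminal alkyne carbon C9, which bears one. The step drawn here, read from left to right, is a propargyl Claisen-type [3,3]-sigmatropic rearrangement to an allene.

The reacting atoms lie along the chain C6, C4, O5, C7, C8, C9, with C6 and C9 as its two ends and O5-C7 as its central bond. One bond forms and one breaks. The new carbon-carbon bond C6-C9 joins the two ends of the chain, and O5-C7 breaks, which separates the oxygen from the propargyl methylene. On the oxygen side, C4-O5 rises to a double bond and C6-C4 drops to a single bond. On the alkyne side, C7-C8 rises to a double bond and C8-C9 drops from a triple to a double bond. The bonds of the pyridine ring are untouched in the drawn change. At the saddle point, the six reacting atoms form a ring. New in the product `[CH2:7]=[C:8]=[CH:9][C@@H:6]([CH:4]=[O:5])c1ccccn1` are an aldehyde group, with C4 as its carbonyl carbon, and an allene that ends in a methylene group at C7. C6 is now a stereocentre, drawn as one configuration, and bears hydrogen, the pyridine ring, the aldehyde carbon C4 and the allene carbon C9.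

Both barriers count from the reactant at its lowest located minimum, at B3LYP-D3(BJ)/def2-SVP in the gas phase, with geometries and harmonic frequencies of that level; in this class one molecule passes through the saddle point. Vibrations keep half a quantum each even at absolute zero: the zero-point energy; its change on the way to the saddle point goes into the barrier. A correction of -2.1 kcal/mol leads from 28.5 kcal/mol in electronic energy to 26.4 kcal/mol with zero-point energy. In the 177 reactions counted for this class the median correction is -1.8 kcal/mol, four in five from -2.0 kcal/mol to -1.1 kcal/mol. What to try on a further reaction of the class: take off 1.8 kcal/mol, allow a margin of 0.7 kcal/mol; at least four cases in five stayed inside that. 28.5 kcal/mol less 1.8 kcal/mol leaves 26.7 kcal/mol; computed: 26.4 kcal/mol; the gap, 0.3 kcal/mol, lies inside the margin.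

How often such an estimate holds was counted on some computed cases of the class; for further cases it may hold less often.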